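Start with the bonds that have to be made and broken, and read them by their labels in `C[C:6]#[N+:4][O-:9].C1C[C:3](=[O:5])C1>>C[C:6]1=[N:4][O:9][C:3]2(CCC2)[O:5]1`. The step drawn here, read from left to right, is a 1,3-dipolar cycloaddition of a nitrile oxide to a carbonyl group. On the left stands acetonitrile oxide: C6 carries a methyl group and is triple-bonded to N4, which bears the positive charge, and N4 is bonded to O9, which bears the negative one. Its partner is cyclobutanone, whose carbonyl carbon C3 lies in a four-membered ring between two methylene groups and is double-bonded to O5. What is new on the right? C6-O5 and O9-C3 are the two new bonds. Which bonds are gone? None disappears as drawn: O5-C3 drops to a single bond, and C6-N4 is drawn double where it was triple. The product is a neutral spiro compound with a five-membered ring of C6, N4, O9, C3 and O5. You find C3 bonded to both O5 and O9, and it is the atom shared with the four-membered ring.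

The geometries come from B3LYP-D3(BJ)/def2-SVP and stay the same at both levels; the comparison is of electronic energies in the gas phase; reaction energies are differences between the separate, relaxed molecules of the two sides. From M06-2X/def2-TZVP to ωB97M-V/def2-TZVP this step's reaction energy goes from -37.2 kcal/mol to -39.4 kcal/mol; the shift is -2.2 kcal/mol. For this class (73 counted steps), the same change of level shifts the reaction energy by -2.1 kcal/mol in the median, by -2.7 kcal/mol to -1.2 kcal/mol in eight of ten; among those counted, this step lies inside that span. With a further step of this class in hand, the reaction energy at ωB97M-V/def2-TZVP is estimated as the one at M06-2X/def2-TZVP less 2.1 kcal/mol; the margin is 0.9 kcal/mol (how far the span above reaches from its median); such a margin covers the move from one level to the other and says nothing of the error left at the second. Applied to this step, the rule turns -37.2 kcal/mol into -39.3 kcal/mol (less 2.1 kcal/mol); the value computed at ωB97M-V/def2-TZVP is -39.4 kcal/mol, a gap of 0.1 kcal/mol, inside the margin.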